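`c1ccc(C[C@@H:6]2[CH:3]=[N:8][CH2:5]2)cc1`

The bonds at stake are C6-C5, C6-C3, N8-C5 and C3-N8, in `c1ccc(C[C@@H:6]2[CH:3]=[N:8][CH2:5]2)cc1>>c1ccc(C/[CH:6]=[CH:3]/[N:8]=[CH2:5])cc1`. C6-C5 breaks, C6-C3 rises to a double bond, N8-C5 rises to a double bond, and C3-N8 drops to a single bond. The four-membered ring of the reactant opens to a chain, and the benzyl group stays on its carbon. As drawn, from left to right, this step is a four-electron ring opening of a 1-azetine.

How high is the saddle point of this step, and can one number answer that? What follows is electronic energy at ωB97M-V/def2-TZVP on geometries from B3LYP-D3(BJ)/def2-SVP in the gas phase wherever nothing else is named, with each barrier counted from the reactant at its lowest located minimum. In these terms the step faces a barrier in electronic energy above the reactant at its lowest located minimum at ωB97M-V/def2-TZVP//B3LYP-D3(BJ)/def2-SVP in the gas phase that comes to 36.5 kcal/mol.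

What becomes of that number once the molecule vibrates? With the zero-point term the step has a barrier in electronic energy with zero-point energy above the reactant at its lowest located minimum at ωB97M-V/def2-TZVP//B3LYP-D3(BJ)/def2-SVP in the gas phase that comes to 34.6 kcal/mol. Enthalpy brings a barrier in enthalpy above the reactant at its lowest located minimum at ωB97M-V/def2-TZVP//B3LYP-D3(BJ)/def2-SVP in the gas phase that comes to 34.7 kcal/mol. Free energy comes next, and the step shows a barrier in free energy (harmonic, 1 atm) above the reactant at its lowest located minimum at ωB97M-V/def2-TZVP//B3LYP-D3(BJ)/def2-SVP in the gas phase that comes to 34.2 kcal/mol.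

How much hangs on the softest vibrations? The treatment of low modes after Grimme gives each vibration an entropy between that of a harmonic oscillator and that of a free rotor, closer to the rotor the softer the vibration, while zero-point energy and enthalpy stay harmonic. Treated that way, the step has a barrier in free energy (low modes after Grimme, 1 atm) above the reactant at its lowest located minimum at ωB97M-V/def2-TZVP//B3LYP-D3(BJ)/def2-SVP in the gas phase that comes to 34.5 kcal/mol.

And what of the standard state? For the harmonic treatment the calculation has a barrier in free energy (harmonic, 1 M) above the reactant at its lowest located minimum at ωB97M-V/def2-TZVP//B3LYP-D3(BJ)/def2-SVP in the gas phase that comes to 34.2 kcal/mol. With the soft vibrations handled after Grimme, the step carries a barrier in free energy (low modes after Grimme, 1 M) above the reactant at its lowest located minimum at ωB97M-V/def2-TZVP//B3LYP-D3(BJ)/def2-SVP in the gas phase that comes to 34.5 kcal/mol.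

Does the bare barrier depend on the method used for the energy, with the structures kept as they are? On the geometries optimised at B3LYP-D3(BJ)/def2-SVP, the saddle point's and those of the minima on both sides, the barrier in electronic energy above the reactant at its lowest located minimum in the gas phase comes to 33.3 kcal/mol at B3LYP-D3(BJ)/def2-SVP, 36.2 kcal/mol at M06-2X/6-311+G(d,p), 36.1 kcal/mol at M06-2X/def2-TZVP, 37.2 kcal/mol at ωB97X-D/def2-TZVP and 36.5 kcal/mol at ωB97M-V/def2-TZVP. Each of these can also be set against the level of the geometry. In electronic energy in the gas phase, the change from B3LYP-D3(BJ)/def2-SVP to M06-2X/6-311+G(d,p)//B3LYP-D3(BJ)/def2-SVP raises the barrier, counted from the reactant at its lowest located minimum, by 2.9 kcal/mol. Next, in electronic energy in the gas phase, the change from B3LYP-D3(BJ)/def2-SVP to M06-2X/def2-TZVP//B3LYP-D3(BJ)/def2-SVP raises the barrier, counted from the reactant at its lowest located minimum, by 2.8 kcal/mol. Then, in electronic energy in the gas phase, the change from B3LYP-D3(BJ)/def2-SVP to ωB97X-D/def2-TZVP//B3LYP-D3(BJ)/def2-SVP raises the barrier, counted from the reactant at its lowest located minimum, by 4.0 kcal/mol.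

What does a surrounding continuum do to the saddle point? Going from the gas phase to a conductor-like polarizable continuum model of toluene at B3LYP-D3(BJ)/def2-SVP, in electronic energy, moves the barrier, counted from the reactant at its lowest located minimum, by 0.0 kcal/mol, which counts as about the same. Likewise, going from the gas phase to the SMD (solvation model based on density) continuum model of toluene at B3LYP-D3(BJ)/def2-SVP, in electronic energy, moves the barrier, counted from the reactant at its lowest located minimum, by 0.7 kcal/mol, which counts as about the same. For the polar end of the pair, going from the gas phase to a conductor-like polarizable continuum model of acetonitrile at B3LYP-D3(BJ)/def2-SVP, in electronic energy, moves the barrier, counted from the reactant at its lowest located minimum, by 0.0 kcal/mol, which counts as about the same. Finally, going from the gas phase to the SMD (solvation model based on density) continuum model of acetonitrile at B3LYP-D3(BJ)/def2-SVP, in electronic energy, moves the barrier, counted from the reactant at its lowest located minimum, by 0.8 kcal/mol, which counts as about the same.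

Where does the step lead once the chain has formed? The step has a reaction energy in electronic energy between the minima at the two ends of the path at B3LYP-D3(BJ)/def2-SVP in the gas phase that comes to -6.9 kcal/mol. It also has a reaction energy in electronic energy between the minima at the two ends of the path at ωB97M-V/def2-TZVP//B3LYP-D3(BJ)/def2-SVP in the gas phase that comes to -2.5 kcal/mol.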